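`NC[CH:3]([OH:5])[CH2:8]O.[NH:9]=[CH2:2]`

Start with the ring, because that is where everything in this step happens. At the saddle point the reacting atoms form a ring of six: C2, N9, H5, O5, C3 and C8. You can trace it yourself in the labelled reaction `NC[CH:3]([OH:5])[CH2:8]O.[NH:9]=[CH2:2]>>NC[CH:3]=[O:5].O[CH2:8][CH2:2][NH2:9]`.

Who brings what? The amino diol `NC[CH:3]([OH:5])[CH2:8]O` brings C3, which carries the hydroxyl group O5-H5, and next to it the methylene carbon C8 with its own hydroxyl group. The imine `[CH2:2]=[NH:9]` brings only C2 and N9, joined by a double bond.

Now go round the ring. C8-C3 breaks, and C8-C2 forms, so the hydroxymethyl unit passes from the diol to the imine carbon. H5-O5 breaks and N9-H5 forms, so the hydroxyl hydrogen ends up on nitrogen. What is left of the diol? C3-O5 rises to a double bond, and you have the aldehyde `NCC=O`. And the imine? C2-N9 drops to a single bond, which gives the amino alcohol `NCCO`. Two bonds form, two break, and two change their order.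

That much you read off the drawings. How high is the saddle point above the two separated molecules? Here you need a convention, and you need it said aloud: the level is B3LYP-D3(BJ)/def2-SVP in the gas phase and the energies are given in electronic energy, unless something else is named; a barrier is counted from the separated molecules. The saddle point and the minima on both sides were optimised at that level, and every other level named below is a single point on those structures.

So the questions for today are these. What does the number do when you keep the structures and change the level? And what does the dispersion term contribute?

Take the dispersion term to begin with: at B3LYP-D3(BJ)/def2-SVP, in electronic energy, the D3(BJ) dispersion term lowers the barrier, counted from the separated molecules, by 5.9 kcal/mol.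

Next, the two levels with the other basis set. For one of them the calculation finds that in electronic energy in the gas phase, the change from B3LYP-D3(BJ)/def2-SVP to M06-2X/def2-TZVP//B3LYP-D3(BJ)/def2-SVP raises the barrier, counted from the separated molecules, by 11.5 kcal/mol. For the remaining one, in electronic energy in the gas phase, the change from B3LYP-D3(BJ)/def2-SVP to ωB97M-V/def2-TZVP//B3LYP-D3(BJ)/def2-SVP raises the barrier, counted from the separated molecules, by 12.3 kcal/mol.

Now you are ready for the barriers themselves, one level after another: keeping the structures of the saddle point and of the minima on both sides as B3LYP-D3(BJ)/def2-SVP gave them, the barrier in electronic energy above the separated molecules in the gas phase is 48.3 kcal/mol at B3LYP-D3(BJ)/def2-SVP, 54.2 kcal/mol at B3LYP/def2-SVP, 59.7 kcal/mol at M06-2X/def2-TZVP and 60.6 kcal/mol at ωB97M-V/def2-TZVP.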